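Bonds first: in `C[C:1](=[C:2]=O)[CH3:8].O=[C:3]=[NH:5]>>C[C:1]([C:2](=O)[C:3](=O)[NH2:5])=[CH2:8]` you have to make C2-C3 and N5-H8, and you have to break C8-H8. Its class: steps of two public data sets, computed anew, in which bonds between the same elements form, break and change their order in the same pattern.

What are the two molecules? On the left stands dimethylketene, `C[C:1]([CH3:8])=[C:2]=O`, and beside it isocyanic acid, `[NH:5]=[C:3]=O`. Each of them has a central carbon with two double bonds. In the ketene that carbon is C2, double-bonded to C1 and to its oxygen. C1 carries two methyl groups and bears no hydrogen. One methyl group takes no part in the change. The other has the carbon C8, and one of its three hydrogens is H8. In the isocyanic acid the central carbon is C3, double-bonded to its oxygen and to N5, and N5 bears one hydrogen of its own.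

Where does each atom go? The two central carbons, C2 and C3, join in the new bond C2-C3. H8 leaves C8 for N5, so C8-H8 breaks and N5-H8 forms. And the bonds that stay in place? C2-C1 drops to a single bond. C1-C8 rises to a double bond. C3-N5 drops to a single bond. The two oxygens keep their double bonds to carbon. At the saddle point the reacting atoms C1, C2, C3, N5, H8 and C8 form a ring of six atoms.

What is new in the product, `[CH2:8]=[C:1](C)[C:2](=O)[C:3]([NH2:5])=O`? A ketone carbon, C2, is now bonded to the carbon of a primary amide, C3, whose N5 bears two hydrogens, and C1 bears a methylene end, C8, beside its remaining methyl group.

The geometries come from B3LYP-D3(BJ)/def2-SVP; the barriers, electronic energies in the gas phase, count from the separated molecules. 46.7 kcal/mol at B3LYP/def2-SVP, 41.6 kcal/mol at B3LYP-D3(BJ)/def2-SVP: this step's barrier moves by -5.1 kcal/mol between the two. That move has a median of -6.9 kcal/mol in its class (52 steps computed alike) and runs from -8.7 kcal/mol to -5.7 kcal/mol in eight of ten: this step lies over the upper end of that span. What to allow for on a next step of this class computed alike: 1.8 kcal/mol around the barrier at B3LYP/def2-SVP with the class's median added, as in eight of ten or more of these steps. This step's own sum, 39.8 kcal/mol, misses its barrier at B3LYP-D3(BJ)/def2-SVP by 1.8 kcal/mol: within the allowance; that allowance is the span's longer side: a step can lie beyond the nearer end of the span and within the allowance; without the median added the miss is 5.1 kcal/mol; this step is one of the 52 steps counted.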